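Bonds to make and break in `CC(=O)[N-:2][N+:9](C)=[CH2:3].C[C:1](C#N)=[CH2:4]>>CC(=O)[N:2]1[N:9](C)[CH2:3][C@@:1](C)(C#N)[CH2:4]1`: C3-C1 and N2-C4 form, while C3-N9 and C1-C4 each drop to a single bond. As drawn, from left to right, this step is a 1,3-dipolar cycloaddition of an azomethine imine to an alkene.

On the left, `[CH2:3]=[N+:9](C)[N-:2]C(C)=O` is the dipole, a chain of N2, N9 and C3. N2 carries the formal negative charge and an acetyl group. N9 carries the formal positive charge and a methyl group. C3 is a methylene end, double-bonded to N9. The other molecule on the left, `[CH2:4]=[C:1](C)C#N`, is the alkene. C4 is its methylene end, and C1 holds a methyl group and a cyano group.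

On the right stands a single neutral molecule, `CC(=O)[N:2]1[CH2:4][C@:1](C)(C#N)[CH2:3][N:9]1C`, with a five-membered ring that runs N2, N9, C3, C1, C4 and back to N2. Neither nitrogen has a formal charge here. N2 is bonded to the acetyl carbon, N9 and C4, and N9 to its methyl carbon, N2 and C3. C1 is bonded to four carbons: C3, C4, the methyl carbon and the cyano carbon. That makes C1 a stereocentre, drawn as one configuration.

Electronic energies in the gas phase are used throughout; only the level of the energy changes: the geometries are those of B3LYP-D3(BJ)/def2-SVP; a reaction energy is the difference between the separate, relaxed molecules of the two sides. This step's reaction energy reads -43.8 kcal/mol at B3LYP-D3(BJ)/def2-SVP and -36.0 kcal/mol at B3LYP-D3(BJ)/def2-TZVP, a shift of +7.8 kcal/mol. Over 238 counted steps of this class, the median shift is +8.8 kcal/mol, with eight of ten between +8.0 kcal/mol and +10.1 kcal/mol; among those counted, this step lies under that span. Given a further step of the class, the reaction energy at B3LYP-D3(BJ)/def2-TZVP is estimated as the one at B3LYP-D3(BJ)/def2-SVP plus 8.8 kcal/mol, usually to within 1.3 kcal/mol, as far as that span reaches from the median; the margin tells how well the one level can stand in for the other in this class, not how accurate either is. Applied to this step, the rule turns -43.8 kcal/mol into -35.0 kcal/mol (plus 8.8 kcal/mol); the value computed at B3LYP-D3(BJ)/def2-TZVP is -36.0 kcal/mol, a gap of 1.0 kcal/mol, inside the margin; since the margin is the span's longer side, a step beyond the end nearer the median can still lie inside it.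

How often such an estimate holds was counted on some computed cases of the class; for further cases it may hold less often.

With the geometries unchanged, a better level, ωB97M-V/def2-TZVP, gives this step a reaction energy of -46.9 kcal/mol.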